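Question: for the cycloaddition `Br[C:7]([CH:1]=[CH2:8])=[CH2:6].NC(=O)[CH:9]=[CH2:4]>>NC(=O)[C@@H:9]1[CH2:8][CH:1]=[C:7](Br)[CH2:6][CH2:4]1`, what does "the barrier" of its single saddle point amount to, and how does the figure depend on the way it is quoted?

Two bonds have to be made: C8-C9 forms and C6-C4 forms. They join the two methylene ends of `[CH2:8]=[CH:1][C:7](=[CH2:6])Br` to the two alkene carbons of `[CH2:4]=[CH:9]C(N)=O`. Within the bromodiene, C8-C1 drops to a single bond and C7-C6 drops to a single bond, while C1-C7 rises to a double bond. In the acrylamide, C9-C4 drops to a single bond. No bond is broken outright. The product `NC(=O)[C@@H:9]1[CH2:8][CH:1]=[C:7](Br)[CH2:6][CH2:4]1` is a cyclohexene that carries bromine on C7 and the amide group on C9. At the transition state the reacting atoms form a ring of six atoms, with the diene s-cis and the approach exo.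

How high does this saddle point lie, and above what? A convention is needed before any figure is given: barriers are counted from the separated molecules; unless something else is named they are given in electronic energy, in the gas phase, at ωB97M-V/def2-TZVP//B3LYP-D3(BJ)/def2-SVP. Under that convention the calculation finds a 16.1 kcal/mol barrier in electronic energy above the separated molecules at ωB97M-V/def2-TZVP//B3LYP-D3(BJ)/def2-SVP in the gas phase.

What happens as the kind of energy is changed? With the vibrational ground level included, the same saddle point has an 18.0 kcal/mol barrier in electronic energy with zero-point energy above the separated molecules at ωB97M-V/def2-TZVP//B3LYP-D3(BJ)/def2-SVP in the gas phase. The thermal terms then lead to a 17.2 kcal/mol barrier in enthalpy above the separated molecules at ωB97M-V/def2-TZVP//B3LYP-D3(BJ)/def2-SVP in the gas phase. As for the step to the harmonic free energy, going from electronic energy to free energy (harmonic, 1 atm) at B3LYP-D3(BJ)/def2-SVP in the gas phase raises the barrier, counted from the separated molecules, by 14.9 kcal/mol. The resulting figure is a 31.0 kcal/mol barrier in free energy (harmonic, 1 atm) above the separated molecules at ωB97M-V/def2-TZVP//B3LYP-D3(BJ)/def2-SVP in the gas phase. Treating the soft vibrations differently yields a 31.7 kcal/mol barrier in free energy (low modes after Grimme, 1 atm) above the separated molecules at ωB97M-V/def2-TZVP//B3LYP-D3(BJ)/def2-SVP in the gas phase.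

The standard state of a free energy for dissolved species is a fixed reference concentration of each solute, in place of the fixed reference pressure used for a gas. Converted to that state, the harmonic value becomes a 29.1 kcal/mol barrier in free energy (harmonic, 1 M) above the separated molecules at ωB97M-V/def2-TZVP//B3LYP-D3(BJ)/def2-SVP in the gas phase. The corresponding value with the other treatment of low modes is a 29.8 kcal/mol barrier in free energy (low modes after Grimme, 1 M) above the separated molecules at ωB97M-V/def2-TZVP//B3LYP-D3(BJ)/def2-SVP in the gas phase.

What do other levels of theory give for the same geometries? Side by side, keeping the structures of the saddle point and of the minima on both sides as B3LYP-D3(BJ)/def2-SVP gave them, the barrier in electronic energy above the separated molecules in the gas phase is 9.6 kcal/mol at B3LYP-D3(BJ)/def2-SVP, 11.5 kcal/mol at M06-2X/6-31G(d), 7.7 kcal/mol at PBE0-D3(BJ)/def2-SVP, 13.4 kcal/mol at ωB97X-D/def2-SVP and 16.1 kcal/mol at ωB97M-V/def2-TZVP. Against the level of the geometry itself, set against B3LYP-D3(BJ)/def2-SVP, M06-2X/6-31G(d)//B3LYP-D3(BJ)/def2-SVP raises the barrier, counted from the separated molecules, by 1.8 kcal/mol, both in electronic energy in the gas phase. In turn, set against B3LYP-D3(BJ)/def2-SVP, PBE0-D3(BJ)/def2-SVP//B3LYP-D3(BJ)/def2-SVP lowers the barrier, counted from the separated molecules, by 2.0 kcal/mol, both in electronic energy in the gas phase. Finally, set against B3LYP-D3(BJ)/def2-SVP, ωB97X-D/def2-SVP//B3LYP-D3(BJ)/def2-SVP raises the barrier, counted from the separated molecules, by 3.8 kcal/mol, both in electronic energy in the gas phase.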